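`CS(=O)(=O)[N:1]=[N+:6]=[N-:9].CN(C)C(=O)[C:5]#[CH:7]`

Read only what the drawing vouches for. N1 carries a methylsulfonyl group and is joined to N6, and N6 is joined to the terminal N9. N6 bears a formal positive charge, N9 a formal negative one. C5 carries a dimethylamide group through its carbonyl carbon; C7, at the other end of the triple bond, carries a hydrogen. The reaction as drawn is `CS(=O)(=O)[N:1]=[N+:6]=[N-:9].CN(C)C(=O)[C:5]#[CH:7]>>CN(C)C(=O)[c:5]1[n:9][n:6][n:1](S(C)(=O)=O)[cH:7]1`. Compare the two sides with care. The drawn product holds a five-membered ring. The methylsulfonyl group sits on N1 there, the dimethylamide group on C5, the hydrogen on C7. Two bonds must form, N1-C7 and N9-C5, and each joins a nitrogen to a carbon. So the nitrogen bearing the sulfur group ends up bonded to the carbon bearing the hydrogen, and the terminal N9 to the carbon bearing the amide.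

The step drawn here, read from left to right, is a 1,3-dipolar cycloaddition of an azide to an alkyne.

Distances, heights and the place of the transition state lie beyond the drawing, and each needs a number from the calculation. The terms of those numbers need stating. The setting, unless another is named: electronic energy, B3LYP-D3(BJ)/def2-SVP, the gas phase, with a barrier measured from the complex of the two partners. Bond orders are Wiberg bond orders in the IAO basis.

Now test the pairs that must bond. How far does N1 stand from C7, and N9 from C5, at a point on the path? Once 24% of the stretch of the path in which the bonds change lies behind, the electronic energy at B3LYP-D3(BJ)/def2-SVP in the gas phase has come to 21.2 kcal/mol above the complex of the two partners; N1-C7 measures 2.15 Å (bond order 0.25), N9-C5 measures 2.32 Å (0.21). Where, then, does the transition state lie? The transition state lies at 30% of the stretch of the path in which the bonds change. What height does it have, and what does a second method make of it? The calculation gives a 21.6 kcal/mol barrier at B3LYP-D3(BJ)/def2-SVP in the gas phase, in electronic energy, above the complex of the two partners, and a second evaluation on the same geometry gives a 22.4 kcal/mol barrier at ωB97M-V/def2-TZVP//B3LYP-D3(BJ)/def2-SVP in the gas phase, in electronic energy, above the complex of the two partners. How far have the two forming bonds got at that saddle point? The two forming bonds have made 23% of their change in bond order at the transition state, on average: by that measure (under 40% early, over 60% late) it is early; where it lies on the way, in per cent of the stretch, is another measure. The path has a single stage.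

The atoms to check now are N1, C7, N9 and C5. What do N1-C7 and N9-C5 measure further along the path? Once 98% of the stretch of the path in which the bonds change lies behind, the electronic energy at B3LYP-D3(BJ)/def2-SVP in the gas phase has come to 44.0 kcal/mol below the complex of the two partners; N1-C7 measures 1.41 Å (bond order 1.19), N9-C5 measures 1.40 Å (1.24). At 98% of that stretch the path is not yet at its end: the energy there lies 17.4 kcal/mol above the minimum at the product end of the path. The calculation assigns the step a reaction energy of -61.4 kcal/mol at B3LYP-D3(BJ)/def2-SVP in the gas phase, in electronic energy, between the minima at the two ends of the path.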